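Five atoms form the ring in which the bonds change at the transition state of this step, and the reaction as drawn names them: `CC[N:9]=[N+:2]=[N-:8].CC/[CH:1]=[CH:6]/C=O>>CC[N:9]1[N:2]=[N:8][C@@H:6](C=O)[C@@H:1]1CC`. At the transition state the aldehyde's carbonyl group is s-cis to the reacting C1-C6 double bond. Three of the five are the nitrogens of ethyl azide: N9 carries the ethyl group, N2 is the central atom with the formal positive charge, and N8 is the terminal atom with the formal negative charge. The other two are the alkene carbons of the unsaturated aldehyde: C1 carries an ethyl group and one hydrogen, and C6 carries the aldehyde group and one hydrogen. Across the arrow N9 bonds to C1 and N8 bonds to C6, so two bonds form in the same step. The pairing as drawn is specific: the nitrogen with the ethyl group joins the carbon with the ethyl group, and the terminal nitrogen joins the carbon with the aldehyde group. N9-N2 drops to a single bond, and C1-C6 drops to a single bond. N2-N8 is drawn double on both sides of the arrow. The formal charges on N2 and N8 are gone in the product, which is drawn neutral. The aldehyde group stays outside the new ring, attached at C6, with its carbon-oxygen double bond intact. The product as drawn holds a five-membered ring, read round as N9, N2, N8, C6 and C1. C1 and C6, alkene carbons in the aldehyde, are stereocentres in the product. How high is the saddle point of this step?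

Each number in a solvent rests on single points at the gas-phase geometries, in electronic energy at B3LYP-D3(BJ)/def2-SVP, and is set against the gas phase; the barrier is counted from the complex of the two partners; up to 0.5 kcal/mol counts as about the same. For this step the calculation arrives at a barrier of 14.9 kcal/mol in the gas phase. The conductor-like model lowers the barrier by 0.3 kcal/mol in acetonitrile and lowers it by 0.1 kcal/mol in toluene: both count as about the same as in the gas phase. N9 keeps its ethyl group through the step. SMD lowers the barrier by 0.3 kcal/mol in acetonitrile and lowers it by 0.1 kcal/mol in toluene: both count as about the same as in the gas phase. For each solvent the two continuum models, the conductor-like one and SMD, give barriers within 0.5 kcal/mol of each other. The charges are IAO charges. The labelled atoms are the azide nitrogens N9, N2 and N8 and the alkene carbons C1 and C6; at them N9-C1 and N8-C6 form, N9-N2 and C1-C6 each drop to a single bond, and N2-N8 stands double in both drawings. The labelled atoms bear 0.28 e less charge, whatever its sign, at the transition state than at the reactant end of the path. Take 100 steps computed alike whose labelled atoms bear over 0.10 e less charge, signs aside, at the transition state: acetonitrile in the conductor-like model lowers the barrier in 31 of them, leaves it about the same in 36 and raises it in 33; this step is among the 36 with about the same barrier; in SMD acetonitrile leaves this step's barrier about the same.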